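`COc1ccc([C:8]2=[CH:7][C@@H:6](C)[C:9](=O)[O:3][CH2:2]2)cc1`

C6-C9 and C2-O3 are the two bonds to follow in `COc1ccc([C:8]2=[CH:7][C@@H:6](C)[C:9](=O)[O:3][CH2:2]2)cc1>>COc1ccc([C:8](/[CH:7]=[CH:6]/C)=[CH2:2])cc1.O=[C:9]=[O:3]`.

The step drawn here, read from left to right, is a retro-hetero-Diels-Alder loss of carbon dioxide from a 3,6-dihydro-2-pyranone to a diene.

What is the molecule on the left? It holds a six-membered ring of five carbons and one oxygen. Read round the ring, C2 is a methylene carbon joined to the ring oxygen O3. O3 is joined to the carbonyl carbon C9, and C9 is joined to C6. C6 is joined to C7, C7 is double-bonded to C8, and C8 is joined back to C2. The ester group of the ring therefore spans C6 and C2.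

What stands on the right? Two molecules stand there, a diene and carbon dioxide. The carbon dioxide holds C9, O3 and the carbonyl oxygen of the ester group. The diene holds the four remaining ring carbons as an open chain, C2, C8, C7 and C6 in that sequence.

Which bonds are lost? C6-C9 breaks, and C2-O3 breaks. Each of the two joins the ester group to the rest of the ring, and cutting both opens the ring and releases the three atoms of carbon dioxide. No bond forms between atoms that were apart on the left.

What happens to the bonds that remain? C6-C7 rises to a double bond. C8-C2 rises to a double bond. C7-C8 drops to a single bond. O3-C9 rises to a double bond, next to the double bond that C9 already has to the carbonyl oxygen.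

What do the reacting atoms carry? C8 bears a para-methoxyphenyl group on both sides of the arrow, and it is an inner carbon of the diene. C7 bears one hydrogen. C2 bears two hydrogens and ends up as the methylene end of the diene. C6 bears a methyl group and one hydrogen, and on the left it is a stereocentre, drawn with a defined configuration, right next to the carbonyl carbon C9. On the right C6 is an alkene carbon at the other end of the diene, the stereocentre is gone, and C6-C7 is drawn trans, with the methyl group across from C8.

Energies are electronic, at B3LYP-D3(BJ)/def2-SVP in the gas phase, counted from the minimum at the reactant end of the path; how far a bond has come means the share made of its change in Wiberg bond order between the path's two ends.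

The barrier comes to 39.5 kcal/mol, the reaction energy to -1.5 kcal/mol.

At the saddle point C6-C9 measures 1.81 Å (bond order 0.57) and C2-O3 measures 2.14 Å (bond order 0.30).

On the mean the two breaking bonds have come 54% of their way at the saddle point; the 409 steps of its class computed alike show a median of 53%, eight of ten between 50% and 56%: this step lies inside that span.

These steps split at their median reaction energy, -0.4 kcal/mol: the half with the lower reaction energies has its saddle points at a median of 53%, the other half at 54%: in this class the two halves do not part clearly; this step is of the half with the lower reaction energies.

Its class beside two others computed alike, in the order of their median reaction energies; each gives that median and the median of how far the bonds have come at the saddle points: 1,461 steps of the kind a 1,3-dipolar cycloaddition of a nitrile oxide to an alkene: -34.6 kcal/mol, 26%; 251 steps of the kind a [2+2] cycloaddition of two ketenes to a 4-alkylidene beta-lactone (the diketene type): -30.8 kcal/mol, 33%; this step's own class, 409 steps: -0.4 kcal/mol, 53%.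

Of every 100 steps of this step's class 0 have the bond in C6-C9's place further along at the saddle point, 100 the one in C2-O3's place, and in 0 the two are level or no call can be made; in this step C2-O3 is the further along. At the more reliable ωB97M-V/def2-TZVP the median reaction energy for the 1,3-dipolar cycloaddition of a nitrile oxide to an alkene would be about -45 kcal/mol in place of -34.6 kcal/mol.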